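On seeing `C[C:4](C)([OH:9])[N:8]=[C:3](N)N` beside `C[C:4](C)=[N:8][C:3](N)(N)[OH:9]`, the forecaster thought of a hydroxyl group that shifts across a carbon-nitrogen-carbon unit while no proton moves. That much can be read from the drawing. O9 is bonded to C4, the carbon with two methyl groups. C4 is bonded to N8, and N8 is doubly bonded to C3, which carries two amino groups. C4-O9 breaks and C3-O9 forms. C3-N8 drops to a single bond, and C4-N8 rises to a double bond. The reacting atoms C4, N8, C3 and O9 make up a ring of four atoms at the transition state.

What would have to be known to estimate the climb? The forecaster reasoned that a tight four-centre shift could not profit from a well-aligned cyclic flow of electrons, so it expected a costly passage in the gas phase. The forecaster argued that the two methyl groups would steady any positive character on C4 as the oxygen departs. The forecaster judged that the delocalisation over three nitrogen atoms around C3 would be given up in the product, and it expected this loss to outweigh what the new imine brings. The product should therefore lie above the reactant, in the forecaster's view. The forecaster concluded that an energy-consuming step would put the saddle point on the product side, with the forming bond expected to be the shorter of two long, partial contacts to the bridging oxygen.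

Where does the oxygen sit at the saddle point? The optimised structure starts with C4-O9 measuring 1.45 Å at the reactant end of the path, and the product holds C3-O9 measuring 1.43 Å at the product end of the path. Between these ends stands C3-O9 measuring 2.17 Å at the transition state. The forecast of 1.90 Å for C3-O9 came out 0.27 Å too short. The departing contact is the next thing to check, and the geometry has C4-O9 measuring 2.17 Å. On that distance, the forecast of 2.05 Å for C4-O9 came out 0.12 Å too short, which counts as a hit.

Distances alone leave open how much bonding remains. A convention is needed here: the charges are IAO charges and the bond orders are of Wiberg's kind, in the IAO basis, at B3LYP-D3(BJ)/def2-SVP. At the saddle point the analysis finds a bond order of 0.27 for C3-O9 at the transition state and a bond order of 0.28 for C4-O9. What does the oxygen carry meanwhile? It bears -0.55 e on O9 at the reactant end of the path and -0.82 e on O9 at the transition state. How far along is the change as a whole? By this count, the two forming and breaking bonds have made 50% of their change in bond order on average. As to the position of the saddle point, the blind forecast that the transition state would be late does not hold: the saddle point is central.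

How high is the climb, and from where is it counted? For the energies, barriers are counted from the minimum at the reactant end of the path; unless something else is named they are given in electronic energy, in the gas phase, at M06-2X/def2-TZVP//B3LYP-D3(BJ)/def2-SVP. The calculation gives a 69.0 kcal/mol barrier in electronic energy above the minimum at the reactant end of the path at M06-2X/def2-TZVP//B3LYP-D3(BJ)/def2-SVP in the gas phase. The blind forecast of 39.0 kcal/mol for the barrier in electronic energy above the minimum at the reactant end of the path at M06-2X/def2-TZVP//B3LYP-D3(BJ)/def2-SVP in the gas phase came out 30.0 kcal/mol too low.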